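On seeing the structures, the forecaster thought of a ring closure joined to a hydrogen shift. The reactant `C=[CH:9]C[C:3]#[C:7][NH2:8]` is an open chain that carries an alkene at one side and an alkyne with an amino group at the other. The product `C=[C:9]1C[CH:3]1[C-:7]=[NH2+:8]` holds a three-membered ring with a double bond standing outside it, a formal negative charge on C7 and a formal positive charge on N8. Between the two drawings C9-C3 forms, C3-H9 forms and C9-H9 breaks. The three reacting atoms make up a ring of three atoms at the transition state.

The forecaster reasoned that the bond from the alkene carbon to its hydrogen would be hard to break. It reasoned that the hydrogen should bridge two carbons which would themselves only be becoming bonded. The forecaster argued that the small ring with its outside double bond would cost energy, and that the alkyne would give up bonding to leave a carbene-like centre. In the forecaster's view the nitrogen would help that centre by donation, but it thought that this help would make up only part of the cost. From these reasons the forecaster expected a product standing well above the reactant and a very large barrier. The forecaster inferred that the transition state should then look like the product. It pictured the new carbon-carbon bond as somewhat stretched beyond a normal single bond of a small ring. The hydrogen was expected to sit roughly between the two carbons.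

The geometry comes next. At the saddle point the calculation gives C3-H9 at 1.29 Å and C9-C3 at 1.69 Å and C9-H9 at 1.34 Å at the transition state. A word on the bonding measures: the bond orders are of Wiberg's kind, in the IAO basis and the charges are IAO charges, at B3LYP-D3(BJ)/def2-SVP on the data set's geometries. The calculation gives C3-H9 with a bond order of 0.45 at the transition state, C9-C3 with a bond order of 0.55 and C9-H9 with a bond order of 0.41. The two bonds that flank C7 also show up in the calculation, which gives N8-C7 with a bond order of 1.47 and C7-C3 with a bond order of 1.58. On how far the ring bond and the new bond to hydrogen have come: C9-C3 stands at 58% of its change in bond order, and C3-H9 stands at 49% of its change in bond order. For the bond to hydrogen that is given up, C9-H9 stands at 56% of its change in bond order. Over all three, on average the three forming and breaking bonds stand at 54% of their change in bond order. The charges on the three ring atoms are, by the calculation, a charge of -0.18 e on C3, a charge of 0.19 e on H9 and a charge of 0.01 e on C9.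

The question of height remains, and it needs a convention: barriers are counted from the reactant as the data set optimised it on its own; unless something else is named they are given in electronic energy, in the gas phase, at B3LYP-D3/TZVP. The energies are the RGD1 data set's own, at B3LYP-D3/TZVP; the set assigned the saddle point to this reaction with a trained classifier and reports no path followed from it at a DFT level; bond orders and charges are ours, at B3LYP-D3(BJ)/def2-SVP on the data set's geometries. For the forward step the calculation gives a barrier of 79.8 kcal/mol in electronic energy at B3LYP-D3/TZVP in the gas phase (above the reactant as the data set optimised it on its own). For the balance of the two sides it gives a reaction energy of 28.7 kcal/mol in electronic energy at B3LYP-D3/TZVP in the gas phase (between the molecules of the two sides, each as the data set optimised it on its own). For the back reaction it gives a 51.1 kcal/mol reverse barrier in electronic energy at B3LYP-D3/TZVP in the gas phase (above the product as the data set optimised it on its own).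

The verdicts are taken item by item. On the height: the blind forecast of 68.0 kcal/mol for the barrier in electronic energy at B3LYP-D3/TZVP in the gas phase (above the reactant as the data set optimised it on its own) came out 11.8 kcal/mol too low. On the new bond to hydrogen: the blind forecast of 1.35 Å for C3-H9 at the transition state came out 0.06 Å too long, which counts as a hit. On the ring bond: the forecast of 1.72 Å for C9-C3 came out 0.03 Å too long, which counts as a hit. On the look of the saddle point: the blind forecast that the transition state would be late does not hold: the saddle point is central.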